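Bonds to make and break, by atom label, for this step: `CC(=O)N(C)[C:3](/[CH:6]=[CH:7]\[CH:5]=[CH2:4])=[C:1]=O>>CC(=O)N(C)[C:3]1=[CH:6][CH:7]=[CH:5][CH2:4][C:1]1=O`. The step drawn here, read from left to right, is a six-electron ring closure of a dienylketene to a cyclohexa-2,4-dienone.

One bond to make: C1-C4, joining the ketene carbon C1 to the methylene end C4. No atom leaves the molecule, and no atom pair comes apart. One molecule stands on each side.

On the left is an open-chain ketene, with C1 as its central carbon and C3 as its substituted end. From C3 runs a four-carbon diene chain in the order C6, C7, C5, C4. The double bond between C6 and C7 is drawn cis, with C3 and C5 on the same side of it. C3 also bears an amide nitrogen, which carries a methyl group and an acetyl group.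

On the right is a cyclic ketone. C1-C4 closes a ring of six carbons, and C1 is now the carbonyl carbon. C4 is a ring methylene beside it.

The drawn double bonds shift along the chain. C1-C3 drops to a single bond. C3-C6 rises to a double bond. C6-C7 drops to a single bond. C7-C5 rises to a double bond. C5-C4 drops to a single bond. The amide nitrogen now stands on a doubly bonded ring carbon, C3, next to the carbonyl carbon.

For both reaction energies the reactant side's energy is taken off the product side's: a difference between the reactant and the product, each at its lowest located minimum; the class is one in which one molecule becomes another; the geometries, the harmonic frequencies and the energies all come from one level, B3LYP-D3(BJ)/def2-SVP in the gas phase; free energies are for ideal gases at 298.15 K, each species at 1 atm. This step's reaction energy: -29.6 kcal/mol in electronic energy, -26.3 kcal/mol in free energy; the correction is +3.3 kcal/mol. The correction splits into +0.8 kcal/mol from zero-point energy and thermal enthalpy and +2.5 kcal/mol from the entropy term. Across all classes, over 14,077 computed steps in which one molecule becomes another (none larger than 26 non-hydrogen atoms), the median of the corrections is 0.0 kcal/mol and four in five fall between -1.7 kcal/mol and +2.8 kcal/mol; so a step of no known class is estimated by its electronic reaction energy unchanged, with 2.8 kcal/mol as the margin. Set apart as this class, 127 counted steps show a median correction of +3.4 kcal/mol, with +2.6 kcal/mol to +4.3 kcal/mol for four in five; this step lies inside that range. For a further step of the class: add 3.4 kcal/mol to its electronic reaction energy to obtain the one in free energy; margin 0.9 kcal/mol, as far as that range reaches from the median; a margin here is on the correction alone, not on the reaction energy's own accuracy. Worked on this step, the rule by the count of molecules keeps -29.6 kcal/mol; computed: -26.3 kcal/mol; 3.3 kcal/mol apart, outside the count's margin of 2.8 kcal/mol. The class's rule, worked likewise: -29.6 kcal/mol plus 3.4 kcal/mol gives -26.2 kcal/mol, 0.1 kcal/mol from the computed -26.3 kcal/mol, inside the class's margin of 0.9 kcal/mol; on this step the class's rule is the closer of the two.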